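Which bonds change in the step `Fc1ccccc1[N+:3]([BH3-:4])=[CH2:9]>>Fc1ccccc1[N:3]([BH2:4])[CH3:9]`, and what does its barrier say about a next step of its class?

The bond to be made is H4-C9, and the bond to be broken is B4-H4. As drawn, from left to right, this step is a hydride shift from boron to carbon in the Lewis adduct of a borane and an imine. The step starts from the Lewis adduct of the borane and the imine, and the B-N bond stays; the saddle point and the path are computed here for that adduct alone, in the gas phase.

In the reactant, N3 carries a formal positive charge and three substituents: a benzene ring, the boron atom B4 and the methylene carbon C9, to which it is drawn with a double bond. The ring has a fluorine atom on the carbon next to the one bonded to N3. B4 carries a formal negative charge and three hydrogens, and H4 is one of these. C9 bears two hydrogens. B4 and C9 are both joined to N3 and not to each other, so H4 passes between two atoms linked through N3. The C9-N3 bond drops to a single bond. In the neutral product, C9 is a methyl carbon with the former H4 as its third hydrogen, B4 bears two hydrogens, and neither N3 nor B4 has a formal charge.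

Both barriers are electronic energies in the gas phase, counted from the reactant at its lowest located minimum, on geometries from B3LYP-D3(BJ)/def2-SVP. 26.3 kcal/mol at B3LYP-D3(BJ)/def2-SVP, 26.4 kcal/mol at B3LYP-D3(BJ)/def2-TZVP: this step's barrier moves by +0.1 kcal/mol between the two. In its class the 108 steps computed alike have a median move of +0.3 kcal/mol; the middle eight tenths reach from -0.4 kcal/mol to +0.7 kcal/mol: this step lies inside that span. A small median move, +0.3 kcal/mol: the allowance is what to mind; take the barrier at B3LYP-D3(BJ)/def2-SVP of a next step computed alike and add the median of its class; the barrier at B3LYP-D3(BJ)/def2-TZVP should lie within 0.7 kcal/mol of that: it held in eight of ten or more of these steps. Left as it stands, this step's 26.3 kcal/mol at B3LYP-D3(BJ)/def2-SVP lies 0.1 kcal/mol from its barrier at B3LYP-D3(BJ)/def2-TZVP; after the median is added the sum, 26.6 kcal/mol, stands 0.2 kcal/mol away, within the allowance; for this one step adding the median widens the miss. This step is itself among the 108 steps counted.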